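`[Ru:5]<-1(<-[CH:4](=[CH2:1]1)Cn1nc(-c2ccc(cc2)Cl)ccc1=O)(=[CH:6]c1ccc(F)cc1)(<-[P](C1CCCCC1)(C1CCCCC1)C1CCCCC1)([Cl:2])[Cl:3]`

Next to Ru5 sit a carbene carbon, C6, which carries a fluorophenyl group, and an alkene held side-on through C4 and C1, in which C1 is the terminal methylene and C4 bears a methylene arm to the nitrogen of a pyridazinone ring with a chlorophenyl group at its far side. The step reads: `[Ru:5]<-1(<-[CH:4](=[CH2:1]1)Cn1nc(-c2ccc(cc2)Cl)ccc1=O)(=[CH:6]c1ccc(F)cc1)(<-[P](C1CCCCC1)(C1CCCCC1)C1CCCCC1)([Cl:2])[Cl:3]>>[Ru:5]1([Cl:3])([Cl:2])(<-[P](C2CCCCC2)(C2CCCCC2)C2CCCCC2)[C@@H:4]([CH2:1][C@H:6]1c1ccc(cc1)F)Cn1c(ccc(n1)-c1ccc(cc1)Cl)=O`

The ligands of Ru5 at the start include tricyclohexylphosphine and two chloride ligands. The step is the closure of a four-membered ring from a ruthenium carbene and a bound alkene. In the drawing C6-C1 forms; the side-on hold of the alkene gives way to a bond from C4 to Ru5. In the product form, Ru5, C4, C1 and C6 make up the new ring, with the pyridazinone arm on C4, the fluorophenyl group on C6 and two hydrogens on C1. The energies and geometries were produced by OrbMol v2, a neural network potential; OrbMol v2 approximates ωB97M-V/def2-TZVPD, and a small network trained at this level on similar steps corrected energies and geometries alike. All three points were treated as singlets.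

The forecaster was given the drawing, the kind of step, the method and a note on the starting form, and no number. The forecaster judged that trading the side-on alkene and the metal-carbon double bond for single bonds favoured ring formation, but that several features offset this gain. It reasoned that the arylidene lost its conjugation with the fluorophenyl ring as C6 became tetrahedral, and it gave the fluorine little weight beyond making C6 slightly more electrophilic. It judged the tricyclohexylphosphine a bulky donor that stabilised the electron-poor ring less effectively than a stronger carbon donor would, which placed the ring above the alkene complex. It expected the groups on C4 and C6 to flank the metal and press against the cyclohexyl groups and chlorides, while the unsubstituted C1 at the far position of the ring limited that penalty. It treated the pyridazinone arm as a spectator, allowing only weak contacts from its carbonyl in the starting complex. It reasoned that the metal was already preorganised, with only rotation and bond reorganisation required, and it predicted a moderate barrier and a mildly uphill step. It expected the uphill character to make the saddle point somewhat late, though it judged that the forming bond stayed long there.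

Gas-phase electronic energy is meant, measured from the starting form. The calculated path climbs to a saddle point 1.6 kcal/mol above the start. The barrier rests on a single initial conformer. The second minimum sits 1.5 kcal/mol below the first. The profile gives 3.1 kcal/mol for the reverse step. One barrier of the step, forward or back, is near the error of the method. Zero-point energy is left out of the electronic energies.

Turning to the geometry, C6-C1 is 2.00 Å in the transition state and 1.57 Å in the product form. In the reactant form C4-C1 is 1.37 Å, at the saddle point 1.43 Å, in the product form 1.59 Å. In the reactant form Ru5-C6 is 1.84 Å, at the saddle point 1.86 Å, in the product form 1.96 Å. Ru5-C4 is 2.12 Å at the saddle and 1.96 Å in the product form. Ru5-C1 moves from 2.24 Å at the saddle to 2.21 Å in the product form. At the end C1 is within reach of Ru5, a contact that is not drawn. The angle C6-Ru5-C4 runs from 104° through 95° at the transition state to 88°. The angle Cl2-Ru5-Cl3 is 170° in the reactant form, 170° at the saddle and 174° in the product form.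

Set against these results, on the barrier the forecaster offered 11.0 kcal/mol, which is 9.4 kcal/mol too high. The forecast of 5.0 kcal/mol for end minus start was 6.5 kcal/mol too high. On C6-C1 at the transition state the forecaster offered 2.10 Å, which is 0.10 Å too long.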